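What was the forecaster's first thought on seeing `CC[C:9](C)=[C:2]=O.BrC=[C:4]=[O:6]>>CC[C@@:9]1(C)[C:2](=O)[O:6]/[C:4]1=C\Br`? The forecaster reasoned that the carbon-carbon double bond of one ketene would add across the carbon-oxygen double bond of the other. The step drawn here, read from left to right, is a [2+2] cycloaddition of two ketenes to a 4-alkylidene beta-lactone (the diketene type). Partner A is `CC[C:9](C)=[C:2]=O`, which bears C2 and C9, and partner B is `[O:6]=[C:4]=CBr`, which bears C4 and O6.

What can be read off the drawing with no calculation at all? C9 carries an ethyl group and a methyl group, and C2 is the central carbon of that cumulene. Partner B carries its bromine on the carbon next to C4. C9-C4 forms and C2-O6 forms. The drawn product holds a four-membered ring, with an exocyclic double bond to the carbon that bears the bromine. C9 ends up as a quaternary centre.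

Which of the two new contacts would be the tighter one? The forecaster reasoned that C9 would be nucleophilic, pushed by its two alkyl groups. It reasoned that C4 would be electrophilic, and that the bromine would sharpen this. The forecaster concluded that C9-C4 should be a short contact at the transition state, and that C2-O6 should stay a long one.

And what would all this cost? The forecaster thought the quaternary centre would add to the barrier, since the ethyl and methyl groups would have to pass the incoming partner B. The forecaster reasoned that the bromine would take some of that cost away. It judged the barrier from the balance of the two.

Where on the path would the transition state stand? The forecaster reasoned that one bond far along, the other barely started and a strongly exothermic step would put it in the middle of the path.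

So far this is reasoning from a drawing, and each claim needs a number before it can be weighed. Before any height can be quoted, one must know what is being counted. What follows is electronic energy at ωB97M-V/def2-TZVP on geometries from B3LYP-D3(BJ)/def2-SVP in the gas phase wherever nothing else is named, with each barrier counted from the separated molecules.

How much energy is at stake in the whole step? The step as a whole comes to a -37.8 kcal/mol reaction energy in electronic energy between the separate, relaxed molecules of the two sides at ωB97M-V/def2-TZVP//B3LYP-D3(BJ)/def2-SVP in the gas phase.

And what stands in the way? One method alone is one opinion, so the height is worth asking of several. The barrier in electronic energy above the separated molecules in the gas phase, always with the saddle point and the minima on both sides as optimised at B3LYP-D3(BJ)/def2-SVP, comes to 9.8 kcal/mol at B3LYP-D3(BJ)/def2-SVP, 11.9 kcal/mol at B3LYP-D3(BJ)/def2-TZVP, 8.2 kcal/mol at M06-2X/6-31G(d), 10.3 kcal/mol at ωB97X-D/def2-SVP and 10.2 kcal/mol at ωB97M-V/def2-TZVP. The blind forecast of 27.0 kcal/mol for the barrier in electronic energy above the separated molecules at ωB97M-V/def2-TZVP//B3LYP-D3(BJ)/def2-SVP in the gas phase lies 16.8 kcal/mol over the calculated value.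

Does a surrounding medium change that height? Going from the gas phase to the SMD (solvation model based on density) continuum model of toluene at B3LYP-D3(BJ)/def2-SVP, in electronic energy, lowers the barrier, counted from the separated molecules, by 3.1 kcal/mol. Going from the gas phase to the SMD (solvation model based on density) continuum model of acetonitrile at B3LYP-D3(BJ)/def2-SVP, in electronic energy, lowers the barrier, counted from the separated molecules, by 8.0 kcal/mol.

What is the height made of? It splits into the price of deforming each partner and the return from their interaction. The 15.2 kcal/mol of electronic energy to distort partner A, the 28.7 kcal/mol of electronic energy to distort partner B and the electronic interaction energy of -34.1 kcal/mol between them add up to the barrier of 9.8 kcal/mol in electronic energy above the separated molecules at B3LYP-D3(BJ)/def2-SVP in the gas phase. The electronic distortion energy of partner B at B3LYP-D3(BJ)/def2-SVP in the gas phase, 28.7 kcal/mol, is larger than that of partner A, 15.2 kcal/mol.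

Now the geometry, one contact at a time. The optimised structure has C9-C4 measuring 1.70 Å at the transition state. The forecast of 2.05 Å for C9-C4 is 0.35 Å longer than the calculated value. The second contact runs between an oxygen and a carbon. Here the calculation has C2-O6 measuring 2.44 Å. The forecast of 2.45 Å for C2-O6 is 0.01 Å longer than the calculated value and counts as a hit. For scale, the same two bonds come to C9-C4 measuring 1.52 Å at the product end of the path and C2-O6 measuring 1.40 Å.

Lengths alone leave the electrons out of the account. The bond orders are of Wiberg's kind, in the IAO basis and the charges are IAO charges, at B3LYP-D3(BJ)/def2-SVP. Which pairing of frontier orbitals is the closer one? The gap from the HOMO of partner A to the LUMO of partner B at B3LYP-D3(BJ)/def2-SVP, 3.6 eV, is smaller than the gap from the HOMO of partner B to the LUMO of partner A at B3LYP-D3(BJ)/def2-SVP, 5.7 eV. Which way does charge travel between the partners? Partner A has given up 0.52 e of charge at the transition state, and partner B has taken up 0.52 e of charge at the transition state.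

How far have the bonds themselves come? The two new bonds stand at a C9-C4 bond order of 0.66 at the transition state and a C2-O6 bond order of 0.11. The drawn double bonds of the partners stand at a C9-C2 bond order of 1.18 and a C4-O6 bond order of 1.50. C9-C4 has covered 68% of the way to its product bond order, and C2-O6 has covered 11% of the way to its product bond order. The two forming bonds have made 40% of their change in bond order on average. The blind forecast that the transition state would be central does not hold: this is an early transition state.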